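`Cc1nc(O)c2cc(C[S:7][C:2](=S)[N:9]3[CH2:4][C@@H:10]([CH3:5])[O:1][C@@H:6]([CH3:3])[CH2:8]3)ccc2n1` Start at the far end of this drawing, at the methyl on the pyrimidine ring. That ring also carries a hydroxyl and is fused to a benzene ring. From the benzene ring a methylene leads to S7, and S7 sits on C2, a carbon that holds another sulfur as a thione and goes on to N9. This makes a dithiocarbamate, and N9 is also the nitrogen of a morpholine. Walk round that ring from N9: C4 is a methylene, C10 carries the methyl C5, O1 is the ring oxygen, C6 carries the methyl C3, and C8 is a methylene that closes back on N9. The moving part is the chain C8-C6-O1-C10-C4-N9, with the fused rings and the sulfur link hanging off its nitrogen end.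

What happens here is a morpholine ring moving out of its chair.

The drawing leaves several things open. Which chair does the ring start from, and where do the methyls sit in it? What shape does it reach? Does the ring pucker more deeply along the way? Does N9 keep its bonds in a plane, and does the C2-N9 bond stay untwisted at the saddle? What does the trip cost in energy?

A neural network potential named OrbMol v2 produced both energies and geometries. The chair is the one in which C3 on C6 is equatorial and C5 on C10 is equatorial. The ring starts as a chair and ends as a twist-boat. Now follow the ring atoms along the path. In the chair the ring's puckering amplitude is 0.58 Å, at the top of the barrier 0.60 Å, in the twist-boat 0.72 Å. Next look at the nitrogen that carries the dithiocarbamate. The total of the bond angles around N9 reads 357° at the top of the barrier, against about 355° in the chair and about 360° in the twist-boat. The departure from flat about C2-N9 measures about 10° at the top of the barrier.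

The zero is the starting minimum, in gas-phase electronic energy. The ring makes a climb of 10.7 kcal/mol to the saddle point. The barrier is that of one initial conformer. The end lies 9.2 kcal/mol above the start. The potential stands in for ωB97M-V with def2-TZVPD. The twist-boat faces 1.5 kcal/mol for the reverse step. Other ways out of this chair, and the other chair, were not computed.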